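Look at the two reactants as drawn, `C[CH2:3][CH2:4][NH:2][NH2:5]` and `[NH2:5][NH:2][CH2:4][CH3:3]`. In both, C3 is bonded to C4, C4 to N2, N2 to N5, and N5 carries H5. What sets them apart? The group on C3: a methyl group in the one, a hydrogen in the other. You see that it sits directly on a reacting atom. Set reactant beside products, `C[CH2:3][CH2:4][NH:2][NH2:5]>>[H]/[N:5]=[NH+:2]\[CH2-:4].C[CH3:3]`, and read off the changes. C4-C3 breaks, N5-H5 breaks, and C3-H5 forms. At the saddle point the reacting atoms make a ring of five. C3 leaves as part of an alkane, `CC` or `C`, and the nitrogen fragment `[H]/N=[NH+]\[CH2-]` is common to both.

What would you guess from the structures alone? The forecaster reasoned that a methyl group on the departing carbon should weaken its bond to the neighbour. It also expected the methyl group to stabilise partial radical character on that carbon at the saddle point. Against this the forecaster thought that the alkane formed with the methyl group would be the poorer sink. On balance it expected the methyl member to have the lower barrier.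

Now you need energies, and a convention for them: barriers are counted from the reactant as the data set optimised it on its own; unless something else is named they are given in electronic energy, in the gas phase, at B3LYP-D3/TZVP. The energies are the RGD1 data set's own, at B3LYP-D3/TZVP; the set assigned each saddle point to its reaction with a trained classifier and reports no path followed from any of them at a DFT level; bond orders and charges are ours, at B3LYP-D3(BJ)/def2-SVP on the data set's geometries. On the two barriers the calculation gives a plain answer: the barrier in electronic energy at B3LYP-D3/TZVP in the gas phase (above the reactant as the data set optimised it on its own) of the methyl member and that of the hydrogen member lie 0.7 kcal/mol apart, which counts as about the same. On the two barriers side by side: the blind forecast that the methyl member would have the lower barrier does not hold: the barrier in electronic energy at B3LYP-D3/TZVP in the gas phase (above the reactant as the data set optimised it on its own) for the hydrogen member, 72.2 kcal/mol, and that for the methyl member, 72.9 kcal/mol, are about the same.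

Turn to the two saddle points, with one word on the quantities: the charges are IAO charges and the bond orders are of Wiberg's kind, in the IAO basis, at B3LYP-D3(BJ)/def2-SVP on the data set's geometries. The group stands on C3. Which bonds do you ask about? Those of C3, and the one that gives up H5. In the calculation, at the transition state of the methyl member, N5-H5 is less advanced than C4-C3, and at the transition state of the hydrogen member, C4-C3 is further along than N5-H5. On the position of each saddle point: the transition state is central in both members. Where do the members coincide? The calculation finds that the two members are about the same in the C3-H5 distance, the C4-C3 distance, the N5-H5 distance, the charge on C4, the charge on H5 and the charge on N5, all at the transition state. What differs sits on the substituted atom itself: the charge on C3 at the transition state of the methyl member, -0.43 e, is more positive than that at the transition state of the hydrogen member, -0.61 e. And the product side? There the calculation finds that the reaction energy in electronic energy at B3LYP-D3/TZVP in the gas phase (between the molecules of the two sides, each as the data set optimised it on its own) for the methyl member, 30.0 kcal/mol, is higher than that for the hydrogen member, 28.5 kcal/mol.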